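When a dipole carrying a trifluoroacetyl group meets a terminal alkene carrying a cyanomethyl group, which alkene carbon ends up bonded to nitrogen? The dipole is `C[N+:5](=[CH2:9])[N-:7]C(=O)C(F)(F)F`: C9 is a methylene end, N5 is the middle atom and bears a methyl group and the formal positive charge, and N7 bears the trifluoroacetyl group and the formal negative charge. The alkene is `N#CC[CH:1]=[CH2:8]`: C1 bears the cyanomethyl group, and C8 is the unsubstituted end.

The two molecules can join in two ways. One is `C[N+:5](=[CH2:9])[N-:7]C(=O)C(F)(F)F.N#CC[CH:1]=[CH2:8]>>C[N:5]1[CH2:9][C@@H:1](CC#N)[CH2:8][N:7]1C(=O)C(F)(F)F`, where C9-C1 and N7-C8 form and the substituted carbon ends up bonded to C9, giving `CN1C[C@@H](CC#N)CN1C(=O)C(F)(F)F`. The other is `C[N+:5](=[CH2:9])[N-:7]C(=O)C(F)(F)F.N#CC[CH:1]=[CH2:8]>>C[N:5]1[CH2:9][CH2:8][C@@H:1](CC#N)[N:7]1C(=O)C(F)(F)F`, where C9-C8 and N7-C1 form and the substituted carbon ends up bonded to N7, giving `C[N:5]1[CH2:9][CH2:8][C@@H:1](CC#N)[N:7]1C(=O)C(F)(F)F`. In both ways C9-N5 drops to a single bond, and C1-C8 drops to a single bond as well. Each way of joining comes in two shapes of transition state, endo and exo, named with the cyanomethyl group as reference. The four paths are thus the endo substituted carbon at carbon path, the exo substituted carbon at carbon path, the exo substituted carbon at nitrogen path and the endo substituted carbon at nitrogen path. How far have the new bonds come at each saddle point? How high is each barrier? Which shape has the lower barrier among the two paths that bond C1 to N7?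

For the progress of the new bonds, the bond orders are of Wiberg's kind, in the IAO basis, at B3LYP-D3(BJ)/def2-SVP. For the energies, unless something else is named, barriers are counted from the separated molecules and given in electronic energy, in the gas phase, at ωB97M-V/def2-TZVP//B3LYP-D3(BJ)/def2-SVP.

Bonding C1 to C9 in the endo shape gives a saddle point with lengths of 2.21 Å for C9-C1 and 2.21 Å for N7-C8 at the transition state of the endo substituted carbon at carbon path, and the two forming bonds have made 34% of their change in bond order on average. That route has a barrier on the endo substituted carbon at carbon path of 11.2 kcal/mol in electronic energy above the separated molecules at ωB97M-V/def2-TZVP//B3LYP-D3(BJ)/def2-SVP in the gas phase. Its exo counterpart shows lengths of 2.24 Å for C9-C1 and 2.24 Å for N7-C8 at the transition state of the exo substituted carbon at carbon path, and the two forming bonds have made 33% of their change in bond order on average. That route comes to a barrier on the exo substituted carbon at carbon path of 11.6 kcal/mol in electronic energy above the separated molecules at ωB97M-V/def2-TZVP//B3LYP-D3(BJ)/def2-SVP in the gas phase. Bonding C1 to N7 in the exo shape gives a saddle point with lengths of 2.12 Å for C9-C8 and 2.34 Å for N7-C1 at the transition state of the exo substituted carbon at nitrogen path, and the two forming bonds have made 34% of their change in bond order on average. That route has a barrier on the exo substituted carbon at nitrogen path of 7.8 kcal/mol in electronic energy above the separated molecules at ωB97M-V/def2-TZVP//B3LYP-D3(BJ)/def2-SVP in the gas phase. Its endo counterpart shows lengths of 2.13 Å for C9-C8 and 2.32 Å for N7-C1 at the transition state of the endo substituted carbon at nitrogen path, and the two forming bonds have made 34% of their change in bond order on average. That route comes to a barrier on the endo substituted carbon at nitrogen path of 10.5 kcal/mol in electronic energy above the separated molecules at ωB97M-V/def2-TZVP//B3LYP-D3(BJ)/def2-SVP in the gas phase.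

The two paths that bond C1 to N7 can now be set side by side: the exo substituted carbon at nitrogen path is favoured over the endo substituted carbon at nitrogen path, of the paths computed. Across that pair, from the endo substituted carbon at nitrogen path to the exo substituted carbon at nitrogen path the barrier in electronic energy above the separated molecules at ωB97M-V/def2-TZVP//B3LYP-D3(BJ)/def2-SVP in the gas phase goes down by 2.7 kcal/mol, from 10.5 kcal/mol to 7.8 kcal/mol. Over all four paths, the lowest barrier in electronic energy above the separated molecules at ωB97M-V/def2-TZVP//B3LYP-D3(BJ)/def2-SVP in the gas phase in the series is 7.8 kcal/mol, on the exo substituted carbon at nitrogen path, and the barriers span a range of 3.8 kcal/mol between the lowest and the highest value of the barrier in electronic energy above the separated molecules at ωB97M-V/def2-TZVP//B3LYP-D3(BJ)/def2-SVP in the gas phase in the series. The two endo paths can be read against each other as well: the barrier in electronic energy above the separated molecules at ωB97M-V/def2-TZVP//B3LYP-D3(BJ)/def2-SVP in the gas phase on the endo substituted carbon at nitrogen path, 10.5 kcal/mol, and that on the endo substituted carbon at carbon path, 11.2 kcal/mol, are about the same.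

Where on the path do the four saddle points stand? In the calculation, the transition state is early in all four paths. How evenly do the two new bonds develop? In rising order of the synchronicity at the transition state: the exo substituted carbon at nitrogen path, 0.78, and the endo substituted carbon at nitrogen path, 0.80, about the same; the endo substituted carbon at carbon path, 0.91, and the exo substituted carbon at carbon path, 0.92, about the same.

The products come next. In rising order of the reaction energy in electronic energy between the separate, relaxed molecules of the two sides at ωB97M-V/def2-TZVP//B3LYP-D3(BJ)/def2-SVP in the gas phase: the endo substituted carbon at nitrogen path, -46.8 kcal/mol, and the exo substituted carbon at nitrogen path, -46.8 kcal/mol, about the same; the endo substituted carbon at carbon path, -45.6 kcal/mol, and the exo substituted carbon at carbon path, -45.6 kcal/mol, about the same. Does the reaction energy go along with the barrier here? Among the four paths, in every pair that differs in both, the lower barrier in electronic energy above the separated molecules at ωB97M-V/def2-TZVP//B3LYP-D3(BJ)/def2-SVP in the gas phase goes with the lower reaction energy between the separate, relaxed molecules of the two sides; in one further pair the barrier differs though the reaction energy does not.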